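In `O=[C:6]1[CH2:1]/[C:9](=C\c2ncco2)[O:4]1>>O=[C:6]=[O:4].C(c1ncco1)=[C:9]=[CH2:1]` the bonds that have to break are C1-C6 and O4-C9. C1-C9 rises to a double bond, and C6-O4 rises to a double bond. The reactant is `O=C1C/C(=C\c2ncco2)O1`, and the two products are `O=C=O` and `C=C=Cc1ncco1`. The step drawn here, read from left to right, is a loss of carbon dioxide from a 4-alkylidene beta-lactone to an allene.

The reactant is built on a four-membered ring of three carbons and one oxygen. C6 is the carbonyl carbon of that ring: it carries an oxygen outside the ring through a double bond and has single bonds to O4 and to C1. O4 is the ring oxygen, and it links C6 to C9. C1 is a methylene group between C6 and C9, and it bears two hydrogens. C9 has single bonds to C1 and O4 and a double bond to a carbon outside the ring, which carries no label. That unlabelled carbon bears one hydrogen and an oxazole ring, attached through the ring carbon that stands between nitrogen and oxygen. The oxazole ring therefore sits next to C9 at one carbon's remove, and on none of the labelled atoms itself.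

As drawn, no bond forms between atoms that were apart in the reactant: the pairs C1-C9 and C6-O4 are each bonded already. Cutting C1-C6 and O4-C9 parts the ring into two fragments. One fragment holds C6, O4 and the carbonyl oxygen, and it is carbon dioxide, with C6 in the middle and a double bond to each oxygen. The other fragment holds C1, C9 and the unlabelled carbon, a chain of three carbons with C9 in the middle and a double bond to each neighbour. In this allene C1 is the methylene end, and the unlabelled carbon is the end that carries the hydrogen and the oxazole ring. The double bond from C9 to the unlabelled carbon stands in the reactant and in the allene alike. Each atom of the oxazole ring keeps the connections it has in the reactant.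

At B3LYP-D3(BJ)/def2-SVP in the gas phase: electronic energies, counted from the minimum at the reactant end of the path; a bond's progress is the share made of its change in Wiberg bond order between the path's two ends. The step has a barrier of 52.3 kcal/mol and a reaction energy of -1.2 kcal/mol. At the saddle point C1-C6 measures 1.84 Å (bond order 0.50) and O4-C9 measures 2.09 Å (bond order 0.23). There the two breaking bonds have come 62% of their way on the mean; in its class, 39 steps computed alike, the median is 61% and eight of ten lie between 60% and 63%: this step lies at the upper edge of that span, within a point of its end. Of these steps the half with a reaction energy of -3.5 kcal/mol or under has its saddle points at a median of 62%, the other half at 61%: within a point of each other: in this class the two halves do not part; this step is of the less downhill half. Three classes computed alike, in the order of their median reaction energies, each with that median and with the median of how far the bonds have come at its saddle points: 247 steps of the kind a retro-Diels-Alder loss of carbon dioxide from the bicyclic adduct of a 2-pyrone and an alkyne: -53.1 kcal/mol, 39%; 56 steps of the kind a 1,3-dipolar cycloaddition of a nitrile oxide to a carbonyl group: -28.4 kcal/mol, 30%; this step's own class, 39 steps: -3.5 kcal/mol, 61%. In 0 of every 100 steps of this step's class the bond that stands in C1-C6's place is further along at the saddle point than the one in O4-C9's, in 97 the other way round; in 3 the two are level or no call can be made; in this step O4-C9 is the further along. Within 2 points of the median of this step's class: there lie eight of ten or more of its steps, and so much a next step of the class has to allow for.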